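`C[N@+:3](c1ccc(Cl)cc1)([CH2:5][C:8]#[CH:6])[O-:1]`

N3 carries a formal positive charge and four substituents: a methyl group, a para-chlorophenyl ring, the oxygen O1, which bears the formal negative charge, and the methylene carbon C5. Next to C5 stands the alkyne carbon C8, and the triple bond runs on to the terminal carbon C6, which holds one hydrogen. The step as drawn is `C[N@+:3](c1ccc(Cl)cc1)([CH2:5][C:8]#[CH:6])[O-:1]>>C[N:3](c1ccc(Cl)cc1)[O:1][CH:6]=[C:8]=[CH2:5]`. The step drawn here, read from left to right, is a [2,3] shift of propargylamine N-oxides to O-allenyl hydroxylamines.

Read across the arrow, C6-O1 forms and C5-N3 breaks, so the oxygen stays on N3 and picks up the far end of the carbon chain. On the right both formal charges are gone, and N3 is a neutral nitrogen with three substituents. C8-C5 rises to a double bond, and C6-C8, triple on the left, is drawn double on the right, with C5 now a terminal methylene end.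

How high is the saddle point between these two structures? From which point on the energy surface is that height counted, and what becomes of the number when that point changes? How far does it move when other levels are applied to the same geometries, and when a surrounding medium is added? And where does the step end?

Energies are given in electronic energy at ωB97M-V/def2-TZVP//B3LYP-D3(BJ)/def2-SVP in the gas phase and a barrier is counted from the reactant at its lowest located minimum, unless something else is named. Under that convention the step has a barrier that comes to 22.7 kcal/mol above the reactant at its lowest located minimum, in electronic energy at ωB97M-V/def2-TZVP//B3LYP-D3(BJ)/def2-SVP in the gas phase. The minimum at the reactant end of the path is a starting point of its own, and counted from there the step has a barrier that comes to 21.2 kcal/mol above the minimum at the reactant end of the path, in electronic energy at ωB97M-V/def2-TZVP//B3LYP-D3(BJ)/def2-SVP in the gas phase.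

For the comparison of levels, the count returns to the reactant at its lowest located minimum. On the geometries optimised at B3LYP-D3(BJ)/def2-SVP, the saddle point's and those of the minima on both sides, the barrier in electronic energy above the reactant at its lowest located minimum in the gas phase comes to 12.7 kcal/mol at B3LYP-D3(BJ)/def2-SVP, 15.6 kcal/mol at PBE0-D3(BJ)/def2-SVP, 17.4 kcal/mol at PBE0-D3(BJ)/def2-TZVP, 21.3 kcal/mol at ωB97X-D/6-311+G(d,p) and 22.7 kcal/mol at ωB97M-V/def2-TZVP. Each of these values can also be read against the level at which the geometries were optimised. Taken one at a time, in electronic energy in the gas phase, the change from B3LYP-D3(BJ)/def2-SVP to PBE0-D3(BJ)/def2-SVP//B3LYP-D3(BJ)/def2-SVP raises the barrier, counted from the reactant at its lowest located minimum, by 2.9 kcal/mol. In a second comparison, in electronic energy in the gas phase, the change from B3LYP-D3(BJ)/def2-SVP to PBE0-D3(BJ)/def2-TZVP//B3LYP-D3(BJ)/def2-SVP raises the barrier, counted from the reactant at its lowest located minimum, by 4.7 kcal/mol. In a third, in electronic energy in the gas phase, the change from B3LYP-D3(BJ)/def2-SVP to ωB97X-D/6-311+G(d,p)//B3LYP-D3(BJ)/def2-SVP raises the barrier, counted from the reactant at its lowest located minimum, by 8.6 kcal/mol.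

The remaining variable is the surrounding medium, taken at the level of the geometries. The barrier, counted from the reactant at its lowest located minimum, rises by 2.0 kcal/mol on the way from the gas phase into a conductor-like polarizable continuum model of acetonitrile, at B3LYP-D3(BJ)/def2-SVP, in electronic energy, and the barrier, counted from the reactant at its lowest located minimum, rises by 1.1 kcal/mol on the way from the gas phase into the SMD (solvation model based on density) continuum model of acetonitrile, at B3LYP-D3(BJ)/def2-SVP, in electronic energy. In the second solvent, the barrier, counted from the reactant at its lowest located minimum, rises by 1.2 kcal/mol on the way from the gas phase into a conductor-like polarizable continuum model of toluene, at B3LYP-D3(BJ)/def2-SVP, in electronic energy, and the barrier, counted from the reactant at its lowest located minimum, moves by 0.6 kcal/mol on the way from the gas phase into the SMD (solvation model based on density) continuum model of toluene, at B3LYP-D3(BJ)/def2-SVP, in electronic energy: the two values count as about the same.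

The step closes with a reaction energy of -26.4 kcal/mol between the minima at the two ends of the path, in electronic energy at B3LYP-D3(BJ)/def2-SVP in the gas phase. It also has a reaction energy of -18.3 kcal/mol between the minima at the two ends of the path, in electronic energy at ωB97M-V/def2-TZVP//B3LYP-D3(BJ)/def2-SVP in the gas phase.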